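I begin with what the forecaster could see. It had the two drawn sides, the list of bonds that change, the level and the medium. It had no number from any calculation. I put myself in the same seat and read the structures.

The reactants are `C#C` and `C=CNC`. The products are `C=C` and `C=CN=C`. With labels the step reads `[CH:8]#[CH:2].C=C[NH:1][CH3:6]>>[CH2:2]=[CH2:8].C=C[N:1]=[CH2:6]`. Two hydrogens change owners. H6 sits on C6 in the reactant and on C8 in the product. H1 sits on N1 in the reactant and on C2 in the product. I list the bonds. C6-H6 breaks. N1-H1 breaks. C8-H6 forms. C2-H1 forms. C6-N1 rises to a double bond. The triple bond of the alkyne is a double bond in the product. I count the reacting atoms: C6, N1, H1, C2, C8, H6. That makes a ring of six atoms at the saddle point.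

Now the forecast. The forecaster pictured a single cyclic step in which six electrons shift around that ring. It reasoned that the lone pair on nitrogen is shared with the vinyl group, so that the amine should hand over H6 somewhat less readily than a simple amine would. It thought the alkyne a willing taker of hydrogen. The forecaster expected both hydrogens moving in one ring to cost a good deal of energy, and that expectation gave its barrier guess. It expected C6-H6 to be stretched while C8-H6 would still be the longer of the two contacts. From that pair of lengths it concluded that the transition state should be central.

I turn to the geometry of the calculation. At the saddle point the calculation gives lengths of 1.40 Å for C8-H6 and 1.44 Å for C2-H1 and 1.32 Å for C6-H6 and 1.22 Å for N1-H1 at the transition state. Lengths are one view, and bond orders are another. A word on what they mean: the charges are IAO charges and the bond orders are of Wiberg's kind, in the IAO basis, at B3LYP-D3(BJ)/def2-SVP on the data set's geometries. For the breaking pair the calculation gives C6-H6 with a bond order of 0.52 at the transition state and N1-H1 with a bond order of 0.54. For the forming pair it gives C8-H6 with a bond order of 0.42 and C2-H1 with a bond order of 0.37. The two heavy-atom bonds of the ring come next, and the calculation gives C6-N1 with a bond order of 1.28 and C2-C8 with a bond order of 2.37. How far has H6 come between its two carbons? By the computed bond orders, at the transition state, C6-H6 and C8-H6 are about equally far along. I ask the same of H1 and find that N1-H1 and C2-H1 are about equally far along at the transition state. Over the whole ring, by the same bond orders, the four forming and breaking bonds have made 42% of their change in bond order on average at the transition state.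

Now I need energies, and a convention for them: what follows is electronic energy at B3LYP-D3/TZVP in the gas phase wherever nothing else is named, with each barrier counted from the separate reactants, each as the data set optimised it on its own. The energies are the RGD1 data set's own, at B3LYP-D3/TZVP; the set assigned the saddle point to this reaction with a trained classifier and reports no path followed from it at a DFT level; bond orders and charges are ours, at B3LYP-D3(BJ)/def2-SVP on the data set's geometries. How high is the saddle point? The calculation gives a 41.2 kcal/mol barrier in electronic energy at B3LYP-D3/TZVP in the gas phase (above the separate reactants, each as the data set optimised it on its own). Where do the products stand? The calculation gives a reaction energy of -16.7 kcal/mol in electronic energy at B3LYP-D3/TZVP in the gas phase (between the molecules of the two sides, each as the data set optimised it on its own). For the way back it gives a reverse barrier of 58.0 kcal/mol in electronic energy at B3LYP-D3/TZVP in the gas phase (above the separate products, each as the data set optimised it on its own).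

I go through the guesses one by one. On the height: the blind forecast of 37.0 kcal/mol for the barrier in electronic energy at B3LYP-D3/TZVP in the gas phase (above the separate reactants, each as the data set optimised it on its own) came out 4.2 kcal/mol too low. On the forming contact of H6: the blind forecast of 1.45 Å for C8-H6 at the transition state came out 0.05 Å too long, which counts as a hit. On the breaking bond of H6: the forecast of 1.38 Å for C6-H6 came out 0.06 Å too long, which counts as a hit. On the look of the saddle point: the blind forecast that the transition state would be central holds: the transition state is central.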